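Start with what you can read off the drawing of `Brc1ccc([N:5]2[C:4](c3ccccc3)=[CH:6][C:9](=[O:7])[C:2]2=[O:3])cc1`. This is a five-membered ring of N5, C4, C6, C9 and C2. N5 carries a 4-bromophenyl group and C4 carries a phenyl group, while C4 and C6 share a double bond. C2 and C9 sit side by side, each with its own carbonyl oxygen. What happens to this ring? Here is the step as drawn: `Brc1ccc([N:5]2[C:4](c3ccccc3)=[CH:6][C:9](=[O:7])[C:2]2=[O:3])cc1>>Brc1ccc(/[N:5]=[C:4](\c2ccccc2)[CH:6]=[C:9]=[O:7])cc1.[C-:2]#[O+:3]`. N5-C2 breaks and C2-C9 breaks, and C2 leaves with O3 as carbon monoxide, with C2-O3 going from a double to a triple bond. The open chain left behind has N5 double-bonded to C4, C4 now single-bonded to C6, and C9 double-bonded to both C6 and O7.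

Now look at the second reactant, `[O:7]=[C:9]1[CH:6]=[C:4](c2ccccc2)[N:5](C(F)(F)F)[C:2]1=[O:3]`. It has a trifluoromethyl group on N5 where the first has the 4-bromophenyl group, and everything else is the same. N5 is an atom that loses a bond: the change sits on a reacting atom itself.

What would you expect from the structures alone? The forecaster reasoned that N5-C2 would decide the barrier, and that its strength would depend on how freely the lone pair of N5 could donate into the C2-O3 carbonyl. The 4-bromophenyl ring was thought to compete only mildly for that lone pair. The forecaster expected the three fluorines to pull electron density out of N5 and to leave the lone pair less available. It reasoned that N5-C2 would then be weaker already in the reactant, and that less would have to be paid to stretch it. It reasoned that the trifluoromethyl group would accommodate negative character developing on N5 better than an aryl ring would. The forecaster concluded that the trifluoromethyl member would react more easily, and it guessed a size for the gap between the two barriers.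

Unless something else is named, an energy here is an electronic energy at ωB97M-V/def2-TZVP on geometries from B3LYP-D3(BJ)/def2-SVP in the gas phase, and a barrier is counted from the minimum at the reactant end of the path. The blind forecast that the trifluoromethyl member would have the lower barrier holds: the barrier in electronic energy above the minimum at the reactant end of the path at ωB97M-V/def2-TZVP//B3LYP-D3(BJ)/def2-SVP in the gas phase for the 4-bromophenyl member, 39.8 kcal/mol, is higher than that for the trifluoromethyl member, 33.5 kcal/mol. On the size of the gap, the blind forecast of 4.0 kcal/mol for the gap by which the trifluoromethyl member would lie below the other, both barriers taken in electronic energy above the minimum at the reactant end of the path at ωB97M-V/def2-TZVP//B3LYP-D3(BJ)/def2-SVP in the gas phase, came out 2.3 kcal/mol too small. Put as a difference between the members, the barrier in electronic energy above the minimum at the reactant end of the path at ωB97M-V/def2-TZVP//B3LYP-D3(BJ)/def2-SVP in the gas phase of the trifluoromethyl member lies 6.3 kcal/mol below that of the 4-bromophenyl member.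

Now go to the transition state of each member, bond by bond. The bond orders are of Wiberg's kind, in the IAO basis, at B3LYP-D3(BJ)/def2-SVP. What about N5-C2, the bond at the atom that carries the change? The two members are about the same in the mean share of their change in bond order that the two breaking bonds have made and the share of its change in bond order that N5-C2 has made, all at the transition state. And the other bond to C2? The share of its change in bond order that C2-C9 has made at the transition state of the 4-bromophenyl member, 71%, is larger than that at the transition state of the trifluoromethyl member, 64%. How evenly do the two bonds change? The synchronicity at the transition state of the trifluoromethyl member, 0.90, is smaller than that at the transition state of the 4-bromophenyl member, 0.97. Where on the path does the saddle point sit? The transition state is late in both members. And where does the step end? The reaction energy in electronic energy between the minima at the two ends of the path at ωB97M-V/def2-TZVP//B3LYP-D3(BJ)/def2-SVP in the gas phase for the 4-bromophenyl member, 24.4 kcal/mol, is higher than that for the trifluoromethyl member, 16.8 kcal/mol.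

One more look at the barriers, so that you can compare them for yourself. The 4-bromophenyl member has a barrier of 40.7 kcal/mol in electronic energy above the minimum at the reactant end of the path at B3LYP-D3(BJ)/def2-SVP in the gas phase for the 4-bromophenyl member. The trifluoromethyl member has a barrier of 35.7 kcal/mol in electronic energy above the minimum at the reactant end of the path at B3LYP-D3(BJ)/def2-SVP in the gas phase for the trifluoromethyl member.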